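Study note on one step. The forecaster could see the structures, which bonds change and what was being asked, and it could see no computed number at all.

The step as drawn: `C1(=C[C:1]([O:3][CH2:5][CH:6]=[CH2:8])=[CH:2][C@@]2(CC[C@@H](C(C)C)[C@@H](O)[C@@H]21)COC(=O)C)C>>[C@@H]12[C@]([C@H:2]([C:1](=[O:3])C=C2C)[CH2:8][CH:6]=[CH2:5])(CC[C@H]([C@H]1O)C(C)C)COC(=O)C`. Read left to right, the step is the Claisen rearrangement of an allyl enol ether.

Reading the reactant first: O3 joins ring carbon C1 to the allyl group through C5, and C1 carries a double bond to C2 inside the ring. The allyl double bond is C6-C8. C2 bears one hydrogen and is bonded to the quaternary ring carbon that carries the acetoxymethyl group. Two bonds are drawn as changing: C8-C2 forms and C5-O3 breaks. Between the two structures O3-C1 rises to a double bond, C1-C2 turns into a single bond, C6-C5 becomes a double bond and C8-C6 becomes single. In the product the allyl group is bonded to C2 through C8, and C1 is a carbonyl carbon.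

The forecaster reasoned from the barrier of the parent allyl vinyl ether. It thought the vinyl substituent on C1 should stabilise the developing carbonyl character. It argued that forming the conjugated enone should add driving force and lower the barrier. The forecaster expected the quaternary centre next to C2 to raise the barrier by a similar amount, since C8 must approach beside it. It concluded that the two effects would roughly cancel and leave the barrier slightly below the parent value. The forecaster expected a stabilised oxygen-containing fragment to help stretch C5-O3 in the transition state. It expected C8-C2 to remain long there because of the same centre next to C2.

Now the energies. Barriers count from the minimum at the start of the path, as gas-phase electronic energy. The origin of both geometries and energies is OrbMol v2 (a neural network potential). The computation yields a 33.5 kcal/mol barrier. The blind guess of 29.0 kcal/mol for the barrier came out 4.5 kcal/mol too low. The step comes with a -14.8 kcal/mol reaction energy, from the first minimum to the last. A single initial conformer underlies the barrier.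

On to the carbon-oxygen bond that breaks. The reactant has C5-O3 measuring 1.43 Å in the path's first minimum, and the saddle point has C5-O3 of length 1.85 Å at the saddle. The forecast of 1.97 Å for C5-O3 ended up 0.12 Å too long.

How far have the bonds changed at the transition state? Bond orders are of Wiberg's kind, computed with GFN2-xTB. The structure shows a bond order of 0.48 for C5-O3 in the transition structure, beside a bond order of 1.34 for O3-C1 and a bond order of 1.39 for C1-C2. The allyl part has a bond order of 1.36 for C6-C5 and a bond order of 1.52 for C8-C6.

Last comes the carbon-carbon bond that forms. The saddle point has a bond order of 0.36 for C8-C2. The product has a C8-C2 length of 1.54 Å at the path's end, while the optimised saddle point has a C8-C2 length of 2.19 Å at the transition state. The guess of 2.30 Å for C8-C2 turned out 0.11 Å too long. The potential was fitted to ωB97M-V in def2-TZVPD. A correction fitted to DFT on similar steps lowered the energy of the saddle point by three tenths of a kcal/mol.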